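`N#CC/[CH:4]=[CH:1]/[CH2:8][B:9](Cl)Cl>>N#CC[C@H:4]([CH:1]=[CH2:8])[B:9](Cl)Cl`

`Cl[B:9](Cl)[CH2:8]/[CH:1]=[CH:4]/c1ccoc1>>Cl[B:9](Cl)[C@H:4](c1ccoc1)[CH:1]=[CH2:8]`

The two reactions drawn here belong to one class: read from left to right, each is a 1,3-borotropic shift of an allylboron compound.

Same in both: boron B9 carries two chlorines and sits on the methylene carbon C8. C8 is joined to C1, and C1 is double-bonded to C4, with the alkene drawn trans. Each reactant is an allylboron dichloride, then, and the drawn change is shared as well: the B9-C4 bond forms and the B9-C8 bond breaks. In the same step, C1-C4 drops to a single bond and C8-C1 rises to a double bond.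

Only one thing differs, the group on C4. In the cyanomethyl member that group is attached through a methylene carbon, which bears the cyano group. In the 3-furyl member C4 holds a furan ring directly. The 3-furyl group has five ring atoms, one of them oxygen, and is attached through a carbon that has no bond to that oxygen. Note for later: in both members the varied group stands on an atom that gains a bond, the one to B9, and is no further off.

The products are allylboron dichlorides too. C4 now holds hydrogen, B9, the varied group and a vinyl group made of C1 and C8, with C8 as its terminal methylene. C4 is a stereocentre, drawn as one configuration.

Every barrier below is an electronic energy in the gas phase; each structure is the one optimised at B3LYP-D3(BJ)/def2-SVP, whatever the level of its energy; at 1.0 kcal/mol or less a gap counts as too close to call; for either member a barrier is the height above the reactant at its lowest located minimum. The cyanomethyl member comes to a barrier of 27.1 kcal/mol at B3LYP/def2-SVP, the 3-furyl member to one of 29.0 kcal/mol; the gap is 1.9 kcal/mol, and the lower barrier is the cyanomethyl member's. The barriers at B3LYP-D3(BJ)/def2-SVP are 24.7 kcal/mol for the cyanomethyl member and 26.7 kcal/mol for the 3-furyl member: the cyanomethyl member has the lower barrier, by 2.0 kcal/mol. The cyanomethyl member's barrier moves by -2.4 kcal/mol from B3LYP/def2-SVP to B3LYP-D3(BJ)/def2-SVP, the 3-furyl member's by -2.3 kcal/mol; the gap, the 3-furyl member's barrier less the cyanomethyl member's, goes from +1.9 kcal/mol to +2.0 kcal/mol: a move of 0.1 kcal/mol. Over 130 counted pairs, made of 95 reactions of this class, the median size of a barrier's move is 2.5 kcal/mol, that of a gap's move 0.6 kcal/mol; 1.1 kcal/mol or less is the move of eight gaps in ten; the order that is called at B3LYP/def2-SVP, in 90 pairs, stands at B3LYP-D3(BJ)/def2-SVP in 83, is turned round in none and is too close to call in 7; this pair is one of those counted. For a further pair of this class, the gap at B3LYP/def2-SVP carries over to B3LYP-D3(BJ)/def2-SVP as it is, within 1.1 kcal/mol in eight cases of ten; the barriers themselves move at least twice as far: 2.5 kcal/mol in the median against 0.6 kcal/mol; what is counted is what the change of level does to a pair's gap, not the error of either level. With 0.1 kcal/mol, the move of this pair's gap lies within the allowance of 1.1 kcal/mol; the pair's order holds: the cyanomethyl member has the lower barrier at B3LYP/def2-SVP and at B3LYP-D3(BJ)/def2-SVP.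

How often such an estimate holds was counted on some computed cases of the class; for further cases it may hold less often.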